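Drawn in full, the step is `c1coc(/[CH:3]=[CH:5]\[CH2:4][N:8]=[N+:9]=[N-:7])c1>>c1coc([C@@H:3]([N:7]=[N+:9]=[N-:8])[CH:5]=[CH2:4])c1`. As drawn, from left to right, this step is a [3,3]-sigmatropic shift of an allylic azide (Winstein rearrangement). In the reactant, C3 carries a furan ring, bonded through the ring carbon next to the ring oxygen, and one hydrogen. C3 is joined by a double bond to C5, and the furan ring and C4 stand cis across that bond. C5 carries one hydrogen. C4 is a methylene group that bears the azide group through N8; the chain runs N8, N9, N7, with a formal positive charge on N9 and a formal negative charge on N7. The new bond N7-C3 forms between the other end of the azide chain and the carbon that bears the furan ring, and N8-C4 breaks. C4-C5 rises to a double bond, and C5-C3 drops to a single bond. In the product, C3 is a stereocentre with the furan ring, one hydrogen, N7 and C5 as its four substituents, and C4 is the methylene end of a vinyl group. The formal negative charge of the azide group stands on N8 in the product. Barriers are heights above the reactant at its lowest located minimum; the level is B3LYP-D3(BJ)/def2-SVP throughout, and the kind of energy is electronic; the geometries are those optimised in the gas phase, and a solvent model enters by single-point energies on them. For this step a barrier of 26.6 kcal/mol in the gas phase stands beside one of 24.0 kcal/mol in a conductor-like polarizable continuum model of acetonitrile; that makes a shift of -2.6 kcal/mol. Looking at all 140 counted steps of this class, this change of medium moves the barrier by -1.7 kcal/mol in the median; -2.6 kcal/mol to -0.7 kcal/mol covers eight of ten steps; this step is one of the counted; it lies at the lower edge of that span. For a further step that belongs to this class, the barrier in the conductor-like model of acetonitrile is estimated as the one in the gas phase less 1.7 kcal/mol; that estimate has a margin of 1.0 kcal/mol (so far does the span reach from its median); the margin is as wide as the shift scatters in the class and says nothing of a model's accuracy; the margin of this class is larger than half of its median shift (1.0 kcal/mol against 1.7 kcal/mol): in eight of ten counted steps the barrier shifts the same way, by -2.6 kcal/mol at one end and -0.7 kcal/mol at the other. Taking this step as the case, 26.6 kcal/mol less 1.7 kcal/mol is 24.9 kcal/mol; the barrier computed in the conductor-like model of acetonitrile is 24.0 kcal/mol; the gap, 0.9 kcal/mol, lies inside the margin; without the 1.7 kcal/mol of the rule the gap is 2.6 kcal/mol.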